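Notes to self on `CC1(O)C[CH2:3][CH2:4][N:8]1N>>[H]/[C-:4]=[N+:8](\N)C(C)(O)C[CH3:3]`. Start with what sits around the reacting atoms in `CC1(O)C[CH2:3][CH2:4][N:8]1N`. The reactant is a five-membered ring holding one nitrogen, N8. N8 carries an amino group outside the ring and is bonded on one side to C4, a ring methylene, and on the other to the ring carbon that bears a methyl group and a hydroxyl group. C4 is bonded to C3, also a ring methylene, and H4 is one of the hydrogens on C4.

In the product `[H]/[C-:4]=[N+:8](\N)C(C)(O)C[CH3:3]` the ring is gone. C4-C3 breaks. C4-H4 breaks and C3-H4 forms, so H4 hops from C4 to its neighbour and C3 ends as the methyl end of an ethyl group. C4 keeps one hydrogen and its link to N8, and is drawn with a negative formal charge next to a positive N8; C4-N8 rises to a double bond. At the saddle point C3, C4 and H4 form a three-membered ring, and C4-N8 lies outside it.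

Geometries of the saddle point and of both minima come from B3LYP-D3(BJ)/def2-SVP; all other levels are single points on them. Convention for the energies: barriers are counted from the minimum at the reactant end of the path; unless something else is named they are given in electronic energy, in the gas phase, at B3LYP-D3(BJ)/def2-SVP.

Questions to keep open. How high is the barrier for a hydrogen shift joined with a ring opening? How does the number differ at the other three levels?

Shifts come before the barriers. With the dispersion term left out, in electronic energy in the gas phase, the change from B3LYP-D3(BJ)/def2-SVP to B3LYP/def2-SVP//B3LYP-D3(BJ)/def2-SVP moves the barrier, counted from the minimum at the reactant end of the path, by 0.5 kcal/mol, which counts as about the same. Next level: in electronic energy in the gas phase, the change from B3LYP-D3(BJ)/def2-SVP to M06-2X/def2-TZVP//B3LYP-D3(BJ)/def2-SVP raises the barrier, counted from the minimum at the reactant end of the path, by 7.8 kcal/mol. And the final one: in electronic energy in the gas phase, the change from B3LYP-D3(BJ)/def2-SVP to ωB97M-V/def2-TZVP//B3LYP-D3(BJ)/def2-SVP raises the barrier, counted from the minimum at the reactant end of the path, by 8.5 kcal/mol.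

Now the barriers themselves, same order: with the saddle point and the minima on both sides kept as optimised at B3LYP-D3(BJ)/def2-SVP, the barrier in electronic energy above the minimum at the reactant end of the path in the gas phase comes to 67.6 kcal/mol at B3LYP-D3(BJ)/def2-SVP, 68.1 kcal/mol at B3LYP/def2-SVP, 75.4 kcal/mol at M06-2X/def2-TZVP and 76.1 kcal/mol at ωB97M-V/def2-TZVP.

Reaction energies get their own paragraph. For the geometry's own level the calculation finds a reaction energy in electronic energy between the minima at the two ends of the path at B3LYP-D3(BJ)/def2-SVP in the gas phase that comes to 42.2 kcal/mol. The single points then yield a reaction energy in electronic energy between the minima at the two ends of the path at B3LYP/def2-SVP//B3LYP-D3(BJ)/def2-SVP in the gas phase that comes to 41.7 kcal/mol. After that comes a reaction energy in electronic energy between the minima at the two ends of the path at M06-2X/def2-TZVP//B3LYP-D3(BJ)/def2-SVP in the gas phase that comes to 43.1 kcal/mol. The list closes with a reaction energy in electronic energy between the minima at the two ends of the path at ωB97M-V/def2-TZVP//B3LYP-D3(BJ)/def2-SVP in the gas phase that comes to 43.1 kcal/mol.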